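The forecaster saw the two drawn molecules, the products, the list of bonds that change, and the level and medium of the calculation to come; it saw no energy, no length and no bond order. To name the molecules, partner A is `C/[CH:1]=[CH:8]/SC`, which bears C1 and C8, and partner B is `C[C:7](=[O:5])[O:9][OH:4]`, which bears H4, O4, O5, C7 and O9. In partner A a methylthio group stands on C8 and a methyl group on C1, and the two carbons share a double bond. In partner B the hydroxyl oxygen O4 carries H4 and is joined through O9 to the carbonyl carbon C7, whose other oxygen is O5. The products are a three-membered ring of two carbons and one oxygen, and acetic acid. To get there, C1-O4 forms, C8-O4 forms and H4-O5 forms, while O4-H4 breaks and O4-O9 breaks.

The forecaster pictured one step in which O4 is handed to both carbons of the double bond. The forecaster reasoned that the lone pair on sulfur feeds electron density into the double bond, and that the methyl group would add a little further. Since the forecaster thought of the oxygen transfer as electrophilic, a richer alkene should meet a smaller barrier than a plain one. The peracid was thought to be a moderate oxidant, so the barrier above the complex was expected to stay small. The forecaster mistook C8 for the richer carbon, though the lone pair on sulfur enriches the far carbon C1, and from that mistake expected O4 to stand closer to C8 than to C1 while bridging both. With an activated alkene and an exothermic reaction, the transition state was expected to be early, with O4-O9 stretched only somewhat beyond its usual length.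

The geometry of the saddle point comes before the energy. The optimised structure shows a single imaginary frequency of 422i cm-1. On the sulfur-bearing carbon it has C8-O4 measuring 2.41 Å at the transition state, against C8-O4 measuring 1.43 Å at the product end of the path. For this distance, the blind forecast of 2.05 Å for C8-O4 at the transition state was 0.36 Å too short. The two new bonds to carbon can be set side by side: C1-O4 at the transition state, 2.01 Å, is shorter than C8-O4, 2.41 Å. The guess that O4 would stand closer to C8 than to C1 did not hold. The peroxide bond starts with O4-O9 measuring 1.43 Å at the reactant end of the path, and the saddle point has O4-O9 measuring 1.81 Å at the transition state. The forecast of 1.85 Å for O4-O9 was 0.04 Å too long, which counts as a hit. The proton is still to be placed, and O4-H4 at the transition state, 0.99 Å, is shorter than H4-O5, 1.71 Å.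

Lengths alone leave open how much bonding has changed, and a convention is needed: by bond order is meant the Wiberg bond order in the IAO basis, by charge the IAO charge, at B3LYP-D3(BJ)/def2-SVP. On that scale O4-O9 has covered 45% of the way to its product bond order at the transition state, and C1-O4 has covered 36% of the way to its product bond order. At the other carbon C8-O4 has covered 15% of the way to its product bond order, and for the proton's new bond H4-O5 has covered 10% of the way to its product bond order. The alkene bond itself keeps a bond order of 1.50 for C1-C8. Over the whole set, the several forming and breaking bonds have made 22% of their change in bond order on average, and the analysis assigns a synchronicity of 0.58 at the transition state. As to where the saddle point lies on the path, the blind forecast that the transition state would be early holds: the saddle point is early. Regarding the course beyond it, the path runs in two stages through a single transition state, with no minimum between them; along the path C1-O4 changes before C8-O4, and along the path O4-O9 changes before O4-H4.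

What remains is the height of the saddle point. The convention for the energies is this: barriers are counted from the complex of the two partners; unless something else is named they are given in enthalpy, in the gas phase, at ωB97M-V/def2-TZVP//B3LYP-D3(BJ)/def2-SVP. The end points of the path are separated by a -52.7 kcal/mol reaction energy in enthalpy between the minima at the two ends of the path at ωB97M-V/def2-TZVP//B3LYP-D3(BJ)/def2-SVP in the gas phase. The climb to the saddle point comes out as a 24.6 kcal/mol barrier in enthalpy above the complex of the two partners at ωB97M-V/def2-TZVP//B3LYP-D3(BJ)/def2-SVP in the gas phase. On this height, the blind forecast of 11.0 kcal/mol for the barrier in enthalpy above the complex of the two partners at ωB97M-V/def2-TZVP//B3LYP-D3(BJ)/def2-SVP in the gas phase was 13.6 kcal/mol too low.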